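Let us read the groups off the drawing: `COC(=O)[C:6](C#N)=[N+:8]=[N-:2].O=C(C(F)(F)F)[CH:3]=[CH2:9]>>COC(=O)[C@@:6]1(C#N)[N:8]=[N:2][CH2:9][C@@H:3]1C(=O)C(F)(F)F`. C6 is the diazo carbon, and it carries an ester group and a cyano group. N8 stands on C6, and N2 is the terminal nitrogen of the diazo group. In the other molecule, C3 carries the trifluoromethyl ketone and C9 is the methylene end of the double bond. Two bonds form, C6-C3 and N2-C9. C6-N8 drops to a single bond, and C3-C9 drops to a single bond. The product has a ring of five atoms: C6, N8, N2, C9 and C3.

The step drawn here, read from left to right, is a 1,3-dipolar cycloaddition of a diazo compound to an alkene.

What should this cost? The forecaster reasoned that the price would lie in distorting the two pi systems. It reasoned that the ester and cyano groups would make the diazo partner a poor donor. The trifluoromethyl ketone was thought to make the other partner a strong acceptor but a poor donor as well. The forecaster concluded that the donor-acceptor match would be weak. The barrier should then sit above that of a simple diazo ester with an unactivated alkene. A quaternary C6 beside a substituted C3 should add to the barrier as well. The forecaster argued that turning a carbon-carbon pi bond and part of the diazo bonding into two new bonds should release energy. It expected the two acceptors on the diazo carbon to trim that gain, and it expected the substituted product to trim it further.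

Now we ask how high the climb is. Here the level is ωB97M-V/def2-TZVP//B3LYP-D3(BJ)/def2-SVP in the gas phase, energies are told in electronic energy and a barrier is measured from the separated molecules, save where something else is named. The calculation finds an 18.9 kcal/mol barrier at ωB97M-V/def2-TZVP//B3LYP-D3(BJ)/def2-SVP in the gas phase, in electronic energy, above the separated molecules. On the height of this climb, the blind forecast of 20.0 kcal/mol for the barrier in electronic energy above the separated molecules at ωB97M-V/def2-TZVP//B3LYP-D3(BJ)/def2-SVP in the gas phase was 1.1 kcal/mol too high, which counts as a hit.

We can hold the structures still and change the method. In that case, level after level on the same structures (the saddle point and the minima on both sides, from B3LYP-D3(BJ)/def2-SVP), the barrier in electronic energy above the separated molecules in the gas phase reads 13.1 kcal/mol at B3LYP-D3(BJ)/def2-SVP, 11.1 kcal/mol at B3LYP-D3(BJ)/6-31G(d), 19.2 kcal/mol at ωB97X-D/6-311+G(d,p), 21.6 kcal/mol at ωB97X-D/def2-TZVP and 18.9 kcal/mol at ωB97M-V/def2-TZVP. Staying with the same functional and changing the basis, set against B3LYP-D3(BJ)/def2-SVP, B3LYP-D3(BJ)/6-31G(d)//B3LYP-D3(BJ)/def2-SVP lowers the barrier, counted from the separated molecules, by 2.0 kcal/mol; both barriers are in electronic energy in the gas phase. Turning to the other functional, set against B3LYP-D3(BJ)/def2-SVP, ωB97X-D/6-311+G(d,p)//B3LYP-D3(BJ)/def2-SVP raises the barrier, counted from the separated molecules, by 6.1 kcal/mol; both barriers are in electronic energy in the gas phase. With that functional and the other basis, set against B3LYP-D3(BJ)/def2-SVP, ωB97X-D/def2-TZVP//B3LYP-D3(BJ)/def2-SVP raises the barrier, counted from the separated molecules, by 8.5 kcal/mol; both barriers are in electronic energy in the gas phase.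

Last come the solvent models. At B3LYP-D3(BJ)/def2-SVP, in electronic energy, a conductor-like polarizable continuum model of acetonitrile in place of the gas phase raises the barrier, counted from the separated molecules, by 1.5 kcal/mol. For the other model of that solvent, at B3LYP-D3(BJ)/def2-SVP, in electronic energy, the SMD (solvation model based on density) continuum model of acetonitrile in place of the gas phase moves the barrier, counted from the separated molecules, by 0.3 kcal/mol: the two values count as about the same. The second solvent comes next, and at B3LYP-D3(BJ)/def2-SVP, in electronic energy, a conductor-like polarizable continuum model of toluene in place of the gas phase moves the barrier, counted from the separated molecules, by 0.9 kcal/mol: the two values count as about the same. At B3LYP-D3(BJ)/def2-SVP, in electronic energy, the SMD (solvation model based on density) continuum model of toluene in place of the gas phase moves the barrier, counted from the separated molecules, by 0.7 kcal/mol: the two values count as about the same.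

Where does the step lead? The path ends with a -20.4 kcal/mol reaction energy at ωB97M-V/def2-TZVP//B3LYP-D3(BJ)/def2-SVP in the gas phase, in electronic energy, between the minima at the two ends of the path. It also carries a -13.2 kcal/mol reaction energy at B3LYP-D3(BJ)/def2-SVP in the gas phase, in electronic energy, between the minima at the two ends of the path. The two sides show a -25.5 kcal/mol reaction energy at ωB97M-V/def2-TZVP//B3LYP-D3(BJ)/def2-SVP in the gas phase, in electronic energy, between the separate, relaxed molecules of the two sides. The blind forecast of -29.0 kcal/mol for the reaction energy in electronic energy between the separate, relaxed molecules of the two sides at ωB97M-V/def2-TZVP//B3LYP-D3(BJ)/def2-SVP in the gas phase was 3.5 kcal/mol too low.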